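Notes to self, nitrous oxide plus acetyl quinone, walked from the reactant end of the path. At that end nothing has changed yet and there are two separate molecules. One is `[N-:7]=[N+:9]=[O:1]`, three atoms in a chain: terminal N7 drawn with the negative charge, central N9 with the positive charge, and O1 at the other end. The other is `CC(=O)C1=CC(=O)[CH:6]=[CH:3]C1=O`, a six-membered ring with two ring carbonyl groups and two ring double bonds. One of those double bonds carries the acetyl group. The other one, C3-C6, has a hydrogen on each carbon, and this is the one that reacts. C6 sits next to the ring carbonyl that is remote from the acetyl-bearing carbon; C3 sits next to the ring carbonyl that is attached to the acetyl-bearing carbon.

The product is `CC(=O)C1=CC(=O)[C@H:6]2[N:7]=[N:9][O:1][C@H:3]2C1=O`. Reading it against the reactants: O1-C3 forms and N7-C6 forms, and that gives a new ring made of O1, C3, C6, N7 and N9, fused onto the six-membered ring. C3-C6 drops to a single bond, and so does N9-O1. The reacting atoms form a ring of five atoms at the transition state. C3 and C6 both turn into stereocentres, each still holding its hydrogen.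

Questions to carry along. How far apart are the two pairs of atoms at a point near the start of the stretch, and what is the energy there? Where on the path does the transition state lie? How high is the barrier? Does the path run through in one go? What do the two new bonds look like close to the product end?

Conventions before any value: bond orders are Wiberg bond orders in the IAO basis, and barriers are counted from the complex of the two partners; unless something else is named they are given in electronic energy, in the gas phase, at B3LYP-D3(BJ)/def2-SVP.

Start with the two contacts between the partners, oxygen to C3 and nitrogen to C6. In the calculation, at 26% of the stretch of the path in which the bonds change the electronic energy at B3LYP-D3(BJ)/def2-SVP in the gas phase is 24.1 kcal/mol above the complex of the two partners, with O1-C3 at 2.23 Å (bond order 0.15), N7-C6 at 2.22 Å (0.18).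

Next thing to look for is the top of the profile and its position. The computed profile says that the transition state lies at 53% of the stretch of the path in which the bonds change. On the bond changes themselves, judged by how far the bond changes have come, the transition state is central. The two new bonds each have their own midpoint to note down: O1-C3 is half changed at 60% of the stretch of the path in which the bonds change, and N7-C6 is half changed at 53% of that stretch.

How high is the top? The path's own level yields a barrier in electronic energy above the complex of the two partners at B3LYP-D3(BJ)/def2-SVP in the gas phase that comes to 31.0 kcal/mol. A second energy on the same geometry gives a barrier in electronic energy above the complex of the two partners at ωB97M-V/def2-TZVP//B3LYP-D3(BJ)/def2-SVP in the gas phase that comes to 33.3 kcal/mol.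

Is there any stop along the way? According to the computed profile, the path runs in one stage.

Last, go to the product end and look again at the same two contacts, now the ring bonds of the five-membered ring: at 96% of the stretch of the path in which the bonds change the electronic energy at B3LYP-D3(BJ)/def2-SVP in the gas phase is 13.4 kcal/mol above the complex of the two partners, with O1-C3 at 1.57 Å (bond order 0.82), N7-C6 at 1.56 Å (0.90).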